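Let us put the step on the board: `C1CCC([C:7]2=[CH:9][CH:2]=[CH:1][CH2:5][S:8]2)C1>>C1CCC([C:7](=[S:8])/[CH:9]=[CH:2]\[CH:1]=[CH2:5])C1`. We start with what sits on or next to the reacting atoms. C7 carries the cyclopentyl ring and is bonded to S8. C5 is a methylene carbon, joined to S8 and C1. C9, C2 and C1 each carry one hydrogen. The sulfur-containing ring of the reactant has six members.

Reading across the arrow, S8-C5 breaks. S8-C7 rises to a double bond, C5-C1 rises to a double bond and C2-C9 rises to a double bond, while C1-C2 drops to a single bond and C9-C7 drops to a single bond. The open chain ends in a methylene group at C5, and the cyclopentyl ring stays on C7.

As drawn, from left to right, this step is a six-electron ring opening of a 2H-thiopyran, in which the bond from sulfur to the saturated ring carbon breaks, to an open-chain thiocarbonyl compound with a cis middle double bond.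

We have the saddle point and the minima on both sides as optimised at B3LYP-D3(BJ)/def2-SVP, and every other level we take up here is a single point on those geometries. Two questions go on the board. How high is the saddle point of this step? How far does that number differ from level to level?

Barriers are counted from the reactant at its lowest located minimum; unless something else is named they are given in electronic energy, in the gas phase, at B3LYP-D3(BJ)/def2-SVP. The saddle point stands at a barrier of 26.9 kcal/mol in electronic energy above the reactant at its lowest located minimum at B3LYP-D3(BJ)/def2-SVP in the gas phase. The open-chain product comes with a reaction energy of 15.6 kcal/mol in electronic energy between the reactant and the product, each at its lowest located minimum at B3LYP-D3(BJ)/def2-SVP in the gas phase.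

What do we get with another functional on the same basis set? Single points at ωB97X-D/def2-SVP yield a barrier of 32.4 kcal/mol in electronic energy above the reactant at its lowest located minimum at ωB97X-D/def2-SVP//B3LYP-D3(BJ)/def2-SVP in the gas phase. For the step from end to end, we write down a reaction energy of 19.3 kcal/mol in electronic energy between the reactant and the product, each at its lowest located minimum at ωB97X-D/def2-SVP//B3LYP-D3(BJ)/def2-SVP in the gas phase. Set against B3LYP-D3(BJ)/def2-SVP, ωB97X-D/def2-SVP//B3LYP-D3(BJ)/def2-SVP raises the barrier, counted from the reactant at its lowest located minimum, by 5.5 kcal/mol, both in electronic energy in the gas phase.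

Now we keep this functional and take up the other basis set. Single points at ωB97X-D/def2-TZVP yield a barrier of 32.7 kcal/mol in electronic energy above the reactant at its lowest located minimum at ωB97X-D/def2-TZVP//B3LYP-D3(BJ)/def2-SVP in the gas phase. For the step from end to end, the calculation has a reaction energy of 19.1 kcal/mol in electronic energy between the reactant and the product, each at its lowest located minimum at ωB97X-D/def2-TZVP//B3LYP-D3(BJ)/def2-SVP in the gas phase. Set against B3LYP-D3(BJ)/def2-SVP, ωB97X-D/def2-TZVP//B3LYP-D3(BJ)/def2-SVP raises the barrier, counted from the reactant at its lowest located minimum, by 5.8 kcal/mol, both in electronic energy in the gas phase.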